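Six reacting atoms make up the ring at the saddle point of the reaction `C/[CH:1]=[CH:9]/[CH:8]=[CH:5]/Cl.C1CC([CH:3]=[O:7])C1>>C[C@@H:1]1[CH:9]=[CH:8][C@H:5](Cl)[C@H:3](C2CCC2)[O:7]1`: C1, C9, C8, C5, C3 and O7. Four of them are the diene carbons of `C/[CH:1]=[CH:9]/[CH:8]=[CH:5]/Cl`, which carries a methyl group on C1 and a chlorine atom on C5. The other two are the carbon and the oxygen of the aldehyde group of `[O:7]=[CH:3]C1CCC1`, with the cyclobutyl group on C3. Joining the two ends of the diene to the aldehyde group takes two new bonds: C5-C3 forms, and C1-O7 forms. C3-O7 drops to a single bond, as do C5-C8 and C9-C1, while C8-C9 gains double-bond character. The product, `C[C@@H:1]1[CH:9]=[CH:8][C@H:5](Cl)[C@H:3](C2CCC2)[O:7]1`, is a six-membered ring containing one oxygen atom, with its remaining double bond between C8 and C9 and with stereocentres at C1, C5 and C3. The step drawn here, read from left to right, is a hetero-Diels-Alder reaction of a diene with a heterodienophile.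

The saddle point in question is the endo one, with cyclobutyl as the reference group. It was located at B3LYP-D3(BJ)/def2-SVP in the gas phase, and the minima on both sides were optimised at that level too. Every other level named below is a single point on those geometries. How high is the barrier at the geometry's own level? What value does each of the other levels assign to this saddle point? And what reaction energy belongs to each level?

Unless something else is named, barriers are counted from the separated molecules and given in electronic energy, in the gas phase, at B3LYP-D3(BJ)/def2-SVP. The calculation gives a barrier of 16.5 kcal/mol at B3LYP-D3(BJ)/def2-SVP in the gas phase, in electronic energy, above the separated molecules. Single points on the same geometries come next, one level after another. The opening single point yields a barrier of 27.0 kcal/mol at B3LYP/def2-SVP//B3LYP-D3(BJ)/def2-SVP in the gas phase, in electronic energy, above the separated molecules. A change of basis set brings a barrier of 21.3 kcal/mol at B3LYP-D3(BJ)/def2-TZVP//B3LYP-D3(BJ)/def2-SVP in the gas phase, in electronic energy, above the separated molecules. Another functional enters with a barrier of 14.8 kcal/mol at PBE0-D3(BJ)/def2-SVP//B3LYP-D3(BJ)/def2-SVP in the gas phase, in electronic energy, above the separated molecules. That functional in the second basis set comes to a barrier of 18.6 kcal/mol at PBE0-D3(BJ)/def2-TZVP//B3LYP-D3(BJ)/def2-SVP in the gas phase, in electronic energy, above the separated molecules. A third functional closes the series with a barrier of 20.1 kcal/mol at ωB97X-D/def2-SVP//B3LYP-D3(BJ)/def2-SVP in the gas phase, in electronic energy, above the separated molecules.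

Now the reaction energies, taken in the same order. The geometry's own level assigns a -27.0 kcal/mol reaction energy at B3LYP-D3(BJ)/def2-SVP in the gas phase, in electronic energy, between the separate, relaxed molecules of the two sides. The opening single point yields a -18.3 kcal/mol reaction energy at B3LYP/def2-SVP//B3LYP-D3(BJ)/def2-SVP in the gas phase, in electronic energy, between the separate, relaxed molecules of the two sides. The change of basis set brings a -20.4 kcal/mol reaction energy at B3LYP-D3(BJ)/def2-TZVP//B3LYP-D3(BJ)/def2-SVP in the gas phase, in electronic energy, between the separate, relaxed molecules of the two sides. The next functional enters with a -34.6 kcal/mol reaction energy at PBE0-D3(BJ)/def2-SVP//B3LYP-D3(BJ)/def2-SVP in the gas phase, in electronic energy, between the separate, relaxed molecules of the two sides. In its second basis set it comes to a -29.4 kcal/mol reaction energy at PBE0-D3(BJ)/def2-TZVP//B3LYP-D3(BJ)/def2-SVP in the gas phase, in electronic energy, between the separate, relaxed molecules of the two sides. The third functional closes the series with a -32.1 kcal/mol reaction energy at ωB97X-D/def2-SVP//B3LYP-D3(BJ)/def2-SVP in the gas phase, in electronic energy, between the separate, relaxed molecules of the two sides.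

How far does each level stand from the geometry's own level for the barrier? Going from B3LYP-D3(BJ)/def2-SVP to B3LYP/def2-SVP//B3LYP-D3(BJ)/def2-SVP, in electronic energy in the gas phase, raises the barrier, counted from the separated molecules, by 10.5 kcal/mol. With the change of basis set, going from B3LYP-D3(BJ)/def2-SVP to B3LYP-D3(BJ)/def2-TZVP//B3LYP-D3(BJ)/def2-SVP, in electronic energy in the gas phase, raises the barrier, counted from the separated molecules, by 4.8 kcal/mol. For the next functional, going from B3LYP-D3(BJ)/def2-SVP to PBE0-D3(BJ)/def2-SVP//B3LYP-D3(BJ)/def2-SVP, in electronic energy in the gas phase, lowers the barrier, counted from the separated molecules, by 1.7 kcal/mol. In its second basis set, going from B3LYP-D3(BJ)/def2-SVP to PBE0-D3(BJ)/def2-TZVP//B3LYP-D3(BJ)/def2-SVP, in electronic energy in the gas phase, raises the barrier, counted from the separated molecules, by 2.1 kcal/mol. For the third functional, going from B3LYP-D3(BJ)/def2-SVP to ωB97X-D/def2-SVP//B3LYP-D3(BJ)/def2-SVP, in electronic energy in the gas phase, raises the barrier, counted from the separated molecules, by 3.6 kcal/mol.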